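What catches the forecaster's eye in `C/[N+:9]([CH2-:4])=[CH:6]/[C:1](C)=O.COC[CH:3]=[CH2:8]>>COC[C@H:3]1[CH2:4][N:9](C)[C@H:6]([C:1](C)=O)[CH2:8]1`? The forecaster judged that the acetyl group on C6 should lower the reactivity of the ylide.

What is the step, and who takes part in it? The step drawn here, read from left to right, is a 1,3-dipolar cycloaddition of an azomethine ylide to an alkene. Partner A is `[CH2-:4]/[N+:9](C)=[CH:6]\[C:1](C)=O`, which bears C1, C4, C6 and N9, and partner B is `[CH2:8]=[CH:3]COC`, which bears C3 and C8. In the drawing, N9 carries a methyl group and stands between C4, a methylene end, and C6, which bears the acetyl group through C1. C3 carries the methoxymethyl group, and C8 is the terminal methylene of the alkene. The two new bonds are C6-C8 and C4-C3, and C8-C3 and C6-N9 each drop to a single bond. The product is a five-membered ring holding one nitrogen.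

How high should the climb be? The forecaster reasoned that an alkene with only a weakly donating methoxymethyl group would meet a stabilized ylide with a modest orbital match. The forecaster guessed a figure for the barrier above the encounter complex from that match.

Which forming bond should be the shorter one? The forecaster argued that the methoxymethyl group on C3 would hold back the bond to that carbon. The terminal carbon C8 was thought to be open to attack. The forecaster expected C6-C8 to be the shorter bond at the saddle point and C4-C3 the longer one, and it guessed a length for each.

Where on the path should the saddle point lie? The forecaster reasoned that both distances would stay beyond a full single bond. It concluded that the transition state would sit in the central region of the path.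

So how high is the climb? The convention for every energy comes here: unless something else is named, an energy here is an electronic energy at ωB97M-V/def2-TZVP on geometries from B3LYP-D3(BJ)/def2-SVP in the gas phase and a barrier is counted from the complex of the two partners. In the calculation, the barrier in electronic energy above the complex of the two partners in the gas phase, always with the saddle point and the minima on both sides as optimised at B3LYP-D3(BJ)/def2-SVP, comes to 8.1 kcal/mol at B3LYP-D3(BJ)/def2-SVP, 7.5 kcal/mol at B3LYP-D3(BJ)/6-31G(d), 9.9 kcal/mol at M06-2X/def2-TZVP, 11.4 kcal/mol at ωB97X-D/def2-TZVP and 10.1 kcal/mol at ωB97M-V/def2-TZVP. The blind forecast of 14.0 kcal/mol for the barrier in electronic energy above the complex of the two partners at ωB97M-V/def2-TZVP//B3LYP-D3(BJ)/def2-SVP in the gas phase came out 3.9 kcal/mol too high.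

What lies at the other end of the path? The saddle point has a single imaginary frequency of 350i cm-1, and along the path the bonds change in one stage. Past the saddle point comes a reaction energy that comes to -50.3 kcal/mol in electronic energy between the minima at the two ends of the path at ωB97M-V/def2-TZVP//B3LYP-D3(BJ)/def2-SVP in the gas phase.

Which frontier orbitals face each other across the gap between the partners? On the one side the calculation has the HOMO of partner A at -5.2 eV at B3LYP-D3(BJ)/def2-SVP and the LUMO of partner A at -1.3 eV at B3LYP-D3(BJ)/def2-SVP. On the other side it has the HOMO of partner B at -7.0 eV at B3LYP-D3(BJ)/def2-SVP and the LUMO of partner B at 0.0 eV at B3LYP-D3(BJ)/def2-SVP. The gap from the HOMO of partner A to the LUMO of partner B at B3LYP-D3(BJ)/def2-SVP, 5.2 eV, is smaller than the gap from the HOMO of partner B to the LUMO of partner A at B3LYP-D3(BJ)/def2-SVP, 5.7 eV.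

Where do the forming bonds stand at the saddle point? The finished ring gives the reference, with C6-C8 at 1.55 Å at the product end of the path and C4-C3 at 1.54 Å. The optimised saddle point has C6-C8 at 2.48 Å at the transition state. The forecast of 2.20 Å for C6-C8 came out 0.28 Å too short. The other new bond comes in with C4-C3 at 2.20 Å. The forecast of 2.35 Å for C4-C3 came out 0.15 Å too long, which counts as a hit. The forecast that C6-C8 would be the shorter bond at the saddle point does not hold: C4-C3 is the shorter one.

What do the bonds themselves look like at that point? The charges are IAO charges and the bond orders are of Wiberg's kind, in the IAO basis, at B3LYP-D3(BJ)/def2-SVP. The two new bonds show a bond order of 0.26 for C6-C8 at the transition state and a bond order of 0.37 for C4-C3. Within the old frameworks of the partners the same structure has a bond order of 1.56 for C8-C3, a bond order of 1.15 for C6-C1 and a bond order of 1.34 for C4-N9.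

And the charges on the four carbons that join up? The acetyl-bearing end of the dipole starts with C6 with a charge of -0.25 e at the reactant end of the path and reaches C6 with a charge of -0.18 e at the transition state. Its methylene end starts with C4 with a charge of -0.23 e at the reactant end of the path and reaches C4 with a charge of -0.19 e at the transition state. On the alkene, the terminal carbon goes from C8 with a charge of -0.27 e at the reactant end of the path to C8 with a charge of -0.30 e at the transition state. The carbon with the methoxymethyl group goes from C3 with a charge of -0.15 e at the reactant end of the path to C3 with a charge of -0.18 e at the transition state.

How far along the path does all this put the saddle point? For the one new bond, C6-C8 has made 25% of its change in bond order. For the other, C4-C3 has made 36% of its change in bond order. On average the two forming bonds stand at 30% of their change in bond order, and the calculation gives a synchronicity of 0.82 at the transition state. The imaginary mode divides its motion as well: C6-C8 makes up 31% of the stretching of the two forming bonds in the imaginary mode, and C4-C3 makes up 69% of the stretching of the two forming bonds in the imaginary mode. The blind forecast that the transition state would be central does not hold: the saddle point is early.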